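`CC[N:4]=[N+:6]=[N-:2].COC(=O)[C:5]#[C:1]C(F)(F)F`

The ring of atoms in which the bonds change, five atoms at the saddle point, runs N4, N6, N2, C5, C1 in the reaction as drawn, `CC[N:4]=[N+:6]=[N-:2].COC(=O)[C:5]#[C:1]C(F)(F)F>>CC[n:4]1[n:6][n:2][c:5](C(=O)OC)[c:1]1C(F)(F)F`. As drawn, from left to right, this step is a 1,3-dipolar cycloaddition of an azide to an alkyne. Note to self: read the two partners off the drawing. The azide is `CC[N:4]=[N+:6]=[N-:2]`, a chain of three nitrogens. N4 carries the ethyl group through its methylene carbon, N6 in the middle has the formal plus charge, and N2 at the end has the formal minus charge. N4-N6 and N6-N2 are both drawn double. The alkyne is `COC(=O)[C:5]#[C:1]C(F)(F)F`, and C1-C5 is its triple bond. C1 carries a trifluoromethyl group. C5 carries a methyl ester group, attached through the carbonyl carbon. Now the changes. N4-C1 forms, joining the ethyl-bearing nitrogen to the trifluoromethyl-bearing carbon. N2-C5 forms, joining the end nitrogen of the chain to the ester-bearing carbon. N4-N6 drops to a single bond. C1-C5 drops from a triple to a double bond, and both it and N6-N2 end as ring bonds. New in the product is a five-membered ring of three nitrogens and two carbons, drawn with formal charges on none of its atoms. N4 now bears the ethyl group and two ring bonds, and N2 bears its new bond to C5.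

B3LYP-D3(BJ)/def2-SVP, gas phase, for energies, geometries and harmonic frequencies alike; in this class two molecules meet at the saddle point, and both barriers count from the separated molecules. The energy that vibrations keep at absolute zero, the zero-point energy, differs between starting point and saddle point: that difference is added to the electronic barrier. For this step the calculation gives 5.6 kcal/mol in electronic energy and 6.4 kcal/mol with zero-point energy: its correction is +0.8 kcal/mol. In the 177 steps counted for this class the median correction is +0.7 kcal/mol, four in five from +0.5 kcal/mol to +0.9 kcal/mol; this step's correction lies inside that range. Adding 0.7 kcal/mol to the electronic barrier of each of these steps gave the one with zero-point energy to within 0.2 kcal/mol in at least four cases in five: the margin to keep. Here: 6.3 kcal/mol by the sum, 6.4 kcal/mol by the calculation: 0.1 kcal/mol apart, inside the margin.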